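The bonds that have to be made and broken carry their labels in the reaction as drawn, `C[SiH:5](C)[C@H:7]1[CH:3]=[CH:4][CH:6]=[C:1]1c1ncco1>>C[SiH:5](C)[C@@:1]1(c2ncco2)[CH:7]=[CH:3][CH:4]=[CH:6]1`: Si5-C1 has to be made and Si5-C7 has to be broken. The step drawn here, read from left to right, is a [1,5]-sigmatropic shift of a silyl group around a cyclopentadiene ring.

The reactant, `C[SiH:5](C)[C@H:7]1[CH:3]=[CH:4][CH:6]=[C:1]1c1ncco1`, has a five-membered carbon ring with two neighbouring substituted carbons, C7 and C1. C7 is the one saturated ring carbon. It bears a hydrogen and the dimethylsilyl group, and its other two bonds run to the ring atoms C3 and C1, which gives it four different groups. Si5 carries two methyl groups and a hydrogen besides its bond to C7. C1 is an unsaturated ring carbon, double-bonded to C6, and it bears an oxazole ring, attached through the oxazole carbon that stands between nitrogen and oxygen. The other ring double bond is C4-C3, and C6-C4 is drawn single.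

Moving the silicon from C7 to C1 also rearranges the ring's double bonds. C1-C6 drops to a single bond, and C4-C3 drops to a single bond. C7-C3 rises to a double bond, and C6-C4 rises to a double bond. The hydrogen on Si5, its two methyl groups and the hydrogen on C7 all stay where they are, and no bond inside the oxazole ring changes.

In the product, `C[SiH:5](C)[C:1]1(c2ncco2)[CH:7]=[CH:3][CH:4]=[CH:6]1`, C1 is the saturated ring carbon. It bears the dimethylsilyl group and the oxazole ring on the same atom, and C7 is left as an unsaturated ring carbon with its hydrogen.

On geometries from B3LYP-D3(BJ)/def2-SVP throughout: electronic energies in the gas phase, with barriers from the reactant at its lowest located minimum. Between M06-2X/def2-TZVP and ωB97M-V/def2-TZVP this step's barrier moves by +0.9 kcal/mol: from 13.9 kcal/mol to 14.8 kcal/mol. The 212 steps of its class computed alike show +1.0 kcal/mol in the median for that change, eight of ten between +0.7 kcal/mol and +1.1 kcal/mol: this step lies inside that span. What to allow for on a next step of this class computed alike: 0.3 kcal/mol around the barrier at M06-2X/def2-TZVP with the class's median added, as in eight of ten or more of these steps. This step's own sum, 14.9 kcal/mol, misses its barrier at ωB97M-V/def2-TZVP by 0.1 kcal/mol: within the allowance.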